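A ketene unit, a ketone carbonyl next to it and a second ketone carbonyl in the partner sit at the reacting atoms of `c1cncc([C:5]([CH:10]=[C:1]=[O:9])=[O:7])c1.C[C:6](C(F)(F)F)=[O:8]>>C[C@:6]1(C(F)(F)F)[O:7][C:5](c2cccnc2)=[CH:10][C:1](=[O:9])[O:8]1`. The step drawn here, read from left to right, is a [4+2] cycloaddition of an alpha-oxoketene with a carbonyl compound to a 1,3-dioxin-4-one.

What does each molecule carry? In `[O:9]=[C:1]=[CH:10][C:5](=[O:7])c1cccnc1` the ketene carbon C1 is doubly bonded to O9 and to C10. C10 carries one hydrogen and a single bond to the carbonyl carbon C5. C5 holds O7 by a double bond and carries a pyridine ring, attached through a ring carbon with one further carbon between it and the ring nitrogen. The partner `C[C:6](=[O:8])C(F)(F)F` is a ketone: its carbonyl carbon C6 is doubly bonded to O8 and carries a methyl group and a trifluoromethyl group.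

Which bonds change? Two bonds form, both between the molecules: O7-C6 joins the ketone oxygen of the oxoketene to the carbonyl carbon of the partner, and C1-O8 joins the ketene carbon to the carbonyl oxygen of the partner. Along the chain from O7 to C1, O7-C5 drops to a single bond, C5-C10 rises to a double bond, and C10-C1 drops to a single bond. In the partner, C6-O8 drops to a single bond.

What is new in the product? A six-membered ring closes through O7, C5, C10, C1, O8 and C6. C6 now bears two ring oxygens beside its methyl and trifluoromethyl groups and is a stereocentre, drawn as one enantiomer. C5 bears the pyridine ring and a ring double bond to C10, and C1 bears O9 as a carbonyl oxygen outside the ring.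

On geometries from B3LYP-D3(BJ)/def2-SVP throughout: electronic energies in the gas phase, with barriers from the complex of the two partners. Counted from the separated molecules this step's barrier at B3LYP/def2-SVP is 2.8 kcal/mol: the two first bind to a complex 4.0 kcal/mol below them, and it is from that complex that the climb to the saddle point starts; so the barriers here count from it. The depth of the complex is no sharp number here: in a double-zeta basis close partners borrow each other's basis functions, and that lowers both the complex and the transition state by a few kcal/mol against the separated molecules.

At B3LYP/def2-SVP this step's barrier is 6.8 kcal/mol, at B3LYP-D3(BJ)/def2-SVP 5.2 kcal/mol: a move by -1.6 kcal/mol. Its class, 248 steps computed alike, has a median of -0.7 kcal/mol for that change, with eight of ten from -1.7 kcal/mol to +1.4 kcal/mol: this step lies inside that span. In eight of ten or more of these steps the class's median, added to the barrier at B3LYP/def2-SVP, gave the barrier at B3LYP-D3(BJ)/def2-SVP to within 2.1 kcal/mol: on a next step of the class computed alike allow for that much. This step's own sum, 6.1 kcal/mol, misses its barrier at B3LYP-D3(BJ)/def2-SVP by 0.9 kcal/mol: within the allowance; without the median added the miss is 1.6 kcal/mol; this step is one of the 248 steps counted.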